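Let us take our time and write the step on the board: `C[CH:4]=[N+:6]=[N-:9].CC[C:5]#[CH:2]>>CC[C:5]1=[CH:2][C@H:4](C)[N:6]=[N:9]1`. The forecaster reasoned that the methyl group on C4 should raise the filled frontier orbital of the diazo compound and lower the barrier slightly. As drawn, from left to right, this step is a 1,3-dipolar cycloaddition of a diazo compound to an alkyne. Partner A is `C[CH:4]=[N+:6]=[N-:9]`, which bears C4, N6 and N9, and partner B is `[CH:2]#[C:5]CC`, which bears C2 and C5.

Let us read the drawing atom by atom. C4 carries a methyl group and is joined to N6, and N6 is joined to the terminal N9. C5 carries the ethyl group, and C2 is the alkyne end with its hydrogen. C4-C2 forms and N9-C5 forms, so a ring of five atoms closes. C4-N6 drops to a single bond, and C2-C5 goes from the triple bond of the drawing to the double bond of the ring.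

Now back to the forecaster, with the drawing in front of us. The forecaster expected the ethyl group on C5 to work the other way as a weak donor. It also reasoned that an alkyne should be somewhat less reactive than an alkene toward this partner. The forecaster argued that the loss of translational and rotational entropy should add a free-energy penalty. From these terms it reasoned toward one figure for the barrier. The forecaster expected C4-C2 to be the shorter forming bond at the transition state and N9-C5 the longer one. It reasoned that both should still be long there. The forecaster concluded that a strongly exergonic step with long forming bonds should have an early transition state.

Now we turn to the calculation, and we begin with geometry. Take C4-C2. The finished ring has C4-C2 measuring 1.49 Å at the product end of the path. The optimised saddle point has C4-C2 measuring 2.24 Å at the transition state. The forecast of 2.20 Å for C4-C2 came out 0.04 Å too short, which counts as a hit.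

We move across the ring to the other new bond. The product has N9-C5 measuring 1.44 Å at the product end of the path. The saddle point shows N9-C5 measuring 2.39 Å at the transition state. On this contact, the forecast of 2.50 Å for N9-C5 came out 0.11 Å too long, which counts as a hit.

How far have the bonds come? We need a convention for that question: the bond orders are of Wiberg's kind, in the IAO basis and the charges are IAO charges, at B3LYP-D3(BJ)/def2-SVP. The saddle point carries a C4-C2 bond order of 0.30 at the transition state and an N9-C5 bond order of 0.22. Among the bonds already present in the partners we find a C4-N6 bond order of 1.31, a C2-C5 bond order of 2.58 and an N6-N9 bond order of 2.28. Counted along the whole path, C4-C2 stands at 29% of its change in bond order, and N9-C5 stands at 21% of its change in bond order. The two forming bonds have made 25% of their change in bond order on average. As to the place of the saddle point on the path, the blind forecast that the transition state would be early holds: the saddle point is early. Along the path the bonds change in one stage.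

Now for energies, and we fix the convention on the board: unless the sentence names something else, read every energy as free energy (harmonic, 1 M) at M06-2X/def2-TZVP on geometries from B3LYP-D3(BJ)/def2-SVP in the gas phase and every barrier as measured from the separated molecules. What does it cost to bend the two partners into shape? The electronic distortion energy of partner A at B3LYP-D3(BJ)/def2-SVP in the gas phase, 15.5 kcal/mol, is larger than that of partner B, 8.0 kcal/mol. The other term on the board is an electronic interaction energy of -12.0 kcal/mol between the two distorted partners at the transition state at B3LYP-D3(BJ)/def2-SVP in the gas phase.

Which pair of frontier orbitals stands closer? The gap from the HOMO of partner B to the LUMO of partner A at B3LYP-D3(BJ)/def2-SVP, 6.1 eV, is smaller than the gap from the HOMO of partner A to the LUMO of partner B at B3LYP-D3(BJ)/def2-SVP, 6.7 eV. And where does the charge go? Partner A has given up 0.09 e of charge at the transition state, and partner B has taken up 0.09 e of charge at the transition state.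

For the step as a whole, from one side of the arrow to the other, we write down a reaction energy that comes to -38.2 kcal/mol in free energy (harmonic, 1 M) between the separate, relaxed molecules of the two sides at M06-2X/def2-TZVP//B3LYP-D3(BJ)/def2-SVP in the gas phase. That leaves the height of the climb itself. One set of structures, the saddle point and the minima on both sides as optimised at B3LYP-D3(BJ)/def2-SVP, gives a barrier in free energy (harmonic, 1 M) above the separated molecules in the gas phase of 22.8 kcal/mol at B3LYP-D3(BJ)/def2-SVP, 21.4 kcal/mol at B3LYP-D3(BJ)/6-31G(d), 24.5 kcal/mol at M06-2X/6-31G(d), 26.4 kcal/mol at ωB97X-D/6-311+G(d,p) and 27.5 kcal/mol at M06-2X/def2-TZVP. The blind forecast of 27.0 kcal/mol for the barrier in free energy (harmonic, 1 M) above the separated molecules at M06-2X/def2-TZVP//B3LYP-D3(BJ)/def2-SVP in the gas phase came out 0.5 kcal/mol too low, which counts as a hit.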